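The open-chain reactant `C/[N:4]=[C:2](C)/[C:8](C)=[CH:9]/O` carries four reacting atoms in a row, and each of them bears a substituent. N4 holds a methyl group. C2 and C8, the two inner carbons, each hold a methyl group as well. C9, the terminal carbon, holds a hydroxyl group and one hydrogen. In the labelled form `C/[N:4]=[C:2](C)/[C:8](C)=[CH:9]/O`, N4 is drawn doubly bonded to C2, and C8 doubly bonded to C9, with a single bond between the two units. The product `C[N:4]1[C:2](C)=[C:8](C)[CH:9]1O` is a ring of four atoms. C9-N4 forms. C2-N4 drops to a single bond, C8-C9 drops to a single bond, and C2-C8 rises to a double bond. No bond of the drawn structure breaks.

From the structures alone, the forecaster reasoned that a pericyclic ring closure of this kind should pass through a single saddle point in one stage. The forecaster argued that the open chain keeps its two double bonds in conjugation, whereas the small ring would give this up. It reasoned that the closure should therefore cost energy, and that the transition state should look like the ring, with the termini already close. The forecaster judged the methyl and hydroxyl groups to be small perturbations, and it expected the barrier to be set by the ring-opening barrier plus the energy cost of closure.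

Two conventions are needed to follow the path. For the energies, energies are given in electronic energy at B3LYP-D3(BJ)/def2-SVP in the gas phase, unless something else is named, and a barrier is counted from the minimum at the reactant end of the path. For the bonds, bond orders are Wiberg bond orders in the IAO basis.

The quantity to watch along the path is the contact between the two termini, which closes the ring. Near the top of the profile, 51% into the stretch of the path in which the bonds change, the electronic energy at B3LYP-D3(BJ)/def2-SVP in the gas phase stands at 32.3 kcal/mol above the minimum at the reactant end of the path; C9-N4 is 2.05 Å long (bond order 0.47). As to the saddle point itself, the transition state lies at 52% of the stretch of the path in which the bonds change. For the new bond, the calculation gives that C9-N4 is half changed at 53% of that stretch. On the position of the saddle point, the blind forecast that the transition state would be late does not hold: judged by how far the bond changes have come, the transition state is central.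

The height of the profile comes next. The calculation gives a barrier of 32.3 kcal/mol in electronic energy above the minimum at the reactant end of the path at B3LYP-D3(BJ)/def2-SVP in the gas phase. A single-point energy on the same geometries gives a barrier of 32.8 kcal/mol in electronic energy above the minimum at the reactant end of the path at ωB97M-V/def2-TZVP//B3LYP-D3(BJ)/def2-SVP in the gas phase. Regarding the height, the blind forecast of 40.0 kcal/mol for the barrier in electronic energy above the minimum at the reactant end of the path at B3LYP-D3(BJ)/def2-SVP in the gas phase came out 7.7 kcal/mol too high.

Beyond the saddle point the same contact between the termini remains the thing to look at, now on the product side. There, 77% into the stretch of the path in which the bonds change, the electronic energy at B3LYP-D3(BJ)/def2-SVP in the gas phase stands at 25.7 kcal/mol above the minimum at the reactant end of the path; C9-N4 is 1.72 Å long (bond order 0.77). What remains is the number of stages in which the four bond changes occur, and on this the blind forecast that the path would run in one stage holds: the path runs in one stage.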